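I start with the structures as drawn. The chloro member is `C/[CH:7]=[CH:1]/[CH:5]=[CH:8]/Cl.N#C[CH:3]=[CH2:9]>>C[C@H:7]1[CH:1]=[CH:5][C@@H:8](Cl)[C@@H:3](C#N)[CH2:9]1`. The cyano member is `C/[CH:7]=[CH:1]/[CH:5]=[CH:8]/C#N.N#C[CH:3]=[CH2:9]>>C[C@@H:7]1[CH:1]=[CH:5][C@H:8](C#N)[C@H:3](C#N)[CH2:9]1`. In both, the four-carbon chain C7, C1, C5, C8 meets the two carbons C9 and C3 of `[CH2:9]=[CH:3]C#N`. C7-C9 forms and C8-C3 forms. That closes a ring of six atoms at the endo transition state. C7 carries a methyl group in both members. C3 carries a cyano group in both. The one change sits on C8, an atom that gains a bond: chlorine in `C/[CH:7]=[CH:1]/[CH:5]=[CH:8]/Cl`, a cyano group in `C/[CH:7]=[CH:1]/[CH:5]=[CH:8]/C#N`. I note that C8 bonds to C3, the carbon with the cyano group.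

What would the structures alone suggest? The forecaster reasoned that the barrier should depend on how much electron density the four-carbon partner can offer. It reasoned that chlorine pulls density through the single bond but would give lone-pair density back toward C8. The forecaster thought that a cyano group on C8 would drain the chain and would make C8 the poorer end for bonding to C3. It also expected two neighbouring cyano groups to repel each other through their dipoles. The forecaster expected the chloro member to react with the clearly lower barrier.

I need energies now, and a convention for them: barriers are counted from the separated molecules; unless something else is named they are given in electronic energy, in the gas phase, at ωB97M-V/def2-TZVP//B3LYP-D3(BJ)/def2-SVP. On which member: the blind forecast that the chloro member would have the lower barrier holds: the barrier in electronic energy above the separated molecules at ωB97M-V/def2-TZVP//B3LYP-D3(BJ)/def2-SVP in the gas phase for the cyano member, 21.4 kcal/mol, is higher than that for the chloro member, 19.4 kcal/mol. As for the size of the gap, the blind forecast of 4.0 kcal/mol for the gap by which the chloro member would lie below the other, both barriers taken in electronic energy above the separated molecules at ωB97M-V/def2-TZVP//B3LYP-D3(BJ)/def2-SVP in the gas phase, came out 2.0 kcal/mol too large, which counts as a hit. I write the difference down once, plainly: the barrier in electronic energy above the separated molecules at ωB97M-V/def2-TZVP//B3LYP-D3(BJ)/def2-SVP in the gas phase of the chloro member lies 2.0 kcal/mol below that of the cyano member.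

Now the two transition states, side by side. A word on definitions: the bond orders are of Wiberg's kind, in the IAO basis and the charges are IAO charges, at B3LYP-D3(BJ)/def2-SVP. The changed group stands on C8. I ask about that atom at once, and the charge on C8 at the transition state of the cyano member, -0.16 e, is more negative than that at the transition state of the chloro member, -0.13 e. Its bonding partner is C3, where the charge on C3 at the transition state of the cyano member, -0.17 e, is more positive than that at the transition state of the chloro member, -0.20 e. For the remaining quantities, the two members are about the same in the mean share of their change in bond order that the two forming bonds have made, the charge on C7, the charge on C9 and the synchronicity, all at the transition state. On position along the path, the transition state is early in both members.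

Where does each step end? The computed answer is that the reaction energy in electronic energy between the separate, relaxed molecules of the two sides at ωB97M-V/def2-TZVP//B3LYP-D3(BJ)/def2-SVP in the gas phase for the cyano member, -39.9 kcal/mol, is higher than that for the chloro member, -45.4 kcal/mol.

I finish with the level of the geometries themselves, where the barrier in electronic energy above the separated molecules at B3LYP-D3(BJ)/def2-SVP in the gas phase for the cyano member, 15.3 kcal/mol, is higher than that for the chloro member, 13.1 kcal/mol.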